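Bonds to make and break, read off `[CH:8]#[N+:9][CH2-:6].Clc1cccc(C[C:5]#[CH:3])c1>>Clc1cccc(C[C:5]2=[CH:3][CH2:6][N:9]=[CH:8]2)c1`: C8-C5 and C6-C3 form, and no bond is drawn as breaking.

As drawn, from left to right, this step is a 1,3-dipolar cycloaddition of a nitrile ylide to an alkyne.

Left side, two molecules. The ylide `[CH:8]#[N+:9][CH2-:6]` is a chain of three heavy atoms, C8, N9 and C6, with a formal plus on N9 and a formal minus on C6. C8 carries one hydrogen and C6 carries two. The alkyne `[CH:3]#[C:5]Cc1cccc(Cl)c1` is terminal: C3 carries one hydrogen, and C5 carries a methylene group linked to a benzene ring, with the chlorine meta to that methylene.

Right side, one neutral molecule: `Clc1cccc(CC2=CCN=C2)c1`. Its new ring is five-membered, with one nitrogen and four carbons.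

The pairing of the ends matters for the drawing. C8, the ylide end with one hydrogen, joins C5, the alkyne carbon bearing the benzylic substituent. C6, the ylide end with two hydrogens, joins C3, the terminal alkyne carbon. C5-C3 is a triple bond on the left and a double bond on the right. The carbon-nitrogen triple bond of the ylide is a carbon-nitrogen double bond in the product. The formal charges on N9 and C6 are absent on the right.

Throughout this class two molecules become one; both reaction energies are differences between the separate, relaxed molecules of the two sides, product side less reactant side; energies, geometries and harmonic frequencies alike come from B3LYP-D3(BJ)/def2-SVP, gas phase; free energies are for ideal gases at 298.15 K, each species at 1 atm. This step's reaction energy: -92.9 kcal/mol in electronic energy, -74.1 kcal/mol in free energy; the correction is +18.8 kcal/mol. +14.0 kcal/mol is the entropy term by itself: two freely moving molecules have become one, which trades translation and rotation for vibration; the rest of the correction, +4.8 kcal/mol, is zero-point energy and thermal enthalpy. Across all classes, over 22,021 computed steps in which two molecules become one (none larger than 28 non-hydrogen atoms), the median correction is +18.1 kcal/mol, four in five from +16.1 kcal/mol to +19.7 kcal/mol; where no class is known, add 18.1 kcal/mol to the electronic reaction energy and keep a margin of 2.0 kcal/mol. That margin comes from the classes counted, most of them cycloadditions, and does not hold for every class: many steps that join two molecules add only about 15 kcal/mol. Among 296 counted steps of this class the median correction is +19.5 kcal/mol; +18.7 kcal/mol to +20.5 kcal/mol holds four in five; this step lies inside that range. The reaction energy in free energy of a further step of this class is estimated by its electronic reaction energy plus 19.5 kcal/mol, the margin being 1.0 kcal/mol (how far that range reaches from its median); a margin here is on the correction alone, not on the reaction energy's own accuracy. Here the rule by the count of molecules yields -74.8 kcal/mol and the calculation -74.1 kcal/mol: a gap of 0.7 kcal/mol, inside that rule's margin of 2.0 kcal/mol. By the class's rule the estimate is -92.9 kcal/mol plus 19.5 kcal/mol, or -73.4 kcal/mol: a gap of 0.7 kcal/mol to the computed -74.1 kcal/mol, inside that rule's margin of 1.0 kcal/mol; of the two rules neither lands nearer.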